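An amidine carbon and a ketone carbon beside a carboxylic acid are what catch the eye in `[H]/[N:3]=[C:9](/N)C[CH2:5][C:6](=O)C(=O)O>>N[C:9]1([NH:3][C:6](=O)C(=O)O)C[CH2:5]1`. A class here gathers steps in which the same bonds change; in this step a carbon-carbon bond forms, a carbon-nitrogen bond forms, a carbon-carbon bond breaks and a carbon-nitrogen double bond becomes a single bond; its fellow members are steps that start from one molecule, from a public data set, recomputed here. Of a structure only the changing bonds, and which of them have an atom in common, decide on membership; 10 non-hydrogen atoms is the largest member's size.

The reactant is a single open chain with no ring and no formal charge. At one end stands the amidine: C9 carries an amino group, a double bond to N3 and the chain. N3 bears one hydrogen and has no other neighbour beyond C9. At the other end stands C6, a ketone carbon with its oxygen, joined on one side to the carbon of the acid group and on the other to C5. C5 is a methylene carbon, and a second methylene carbon, which has no label, links it to C9.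

Four bonds change, all among C9, N3, C6 and C5. C5-C6 breaks, and the ketone carbon loses its link to the chain. C9-C5 forms, joining the methylene end to the amidine carbon. N3-C6 forms, joining the amidine nitrogen to the ketone carbon. C9-N3 drops to a single bond. At the saddle point the reacting atoms form a ring of four atoms.

The product, `N[C:9]1([NH:3][C:6](=O)C(=O)O)C[CH2:5]1`, has a new three-membered carbon ring made of C9, C5 and the unlabelled methylene carbon. C9 now bears the amino group and N3 besides its two ring bonds, and C6 is the carbonyl carbon of an amide on N3.

Counted from the minimum at the reactant end of the path: electronic energies, gas phase, geometries from B3LYP-D3(BJ)/def2-SVP throughout. At M06-2X/def2-TZVP this step's barrier is 54.6 kcal/mol, at ωB97M-V/def2-TZVP 55.3 kcal/mol: a move by +0.7 kcal/mol. Its class, 101 steps computed alike, has a median of +0.7 kcal/mol for that change, with eight of ten from -1.2 kcal/mol to +2.2 kcal/mol: this step lies inside that span. A median move of +0.7 kcal/mol is less than the scatter around it: the allowance counts for more than the median; take the barrier at M06-2X/def2-TZVP of a next step computed alike and add the median of its class; the barrier at ωB97M-V/def2-TZVP should lie within 1.9 kcal/mol of that: eight of ten or more of the counted steps lay inside. This step's own barriers, 54.6 kcal/mol at M06-2X/def2-TZVP and 55.3 kcal/mol at ωB97M-V/def2-TZVP, differ by 0.7 kcal/mol; the class's median added gives a sum of 55.3 kcal/mol, 0.0 kcal/mol away: within the allowance. This step is one of the 101 steps counted.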